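Which bonds change in the step `COC[C@@]1(C(=O)OC)C[C@H:2]2[C:6](=O)[O:1][C@@H:4]1[CH:9]=[CH:7]2>>O=[C:6]=[O:1].COC[C@@]1(C(=O)OC)C[CH:2]=[CH:7][CH:9]=[CH:4]1`, and how high is its barrier? C2 and C4 are the bridgeheads of the reactant, and each carries one hydrogen. C2 bears the lactone carbonyl carbon C6, C4 bears the ring oxygen O1, and C6 and O1 are bonded to each other as one two-atom bridge. A second two-atom bridge is the double bond between C7 and C9, with C7 on C2 and C9 on C4. The third bridge runs from a methylene group on C2 to a quaternary carbon on C4. That quaternary carbon, the neighbour of C4, carries a methoxymethyl group and a methyl ester group. The methylene neighbour of C2 carries hydrogen alone.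

The step drawn here, read from left to right, is a retro-Diels-Alder loss of carbon dioxide from the bicyclic adduct of a 2-pyrone and an alkene.

Two single bonds break: C2-C6 and C4-O1. C6 and O1 leave with the carbonyl oxygen as carbon dioxide, and O1-C6 rises to a double bond. In the carbon skeleton, C2-C7 rises to a double bond, C9-C4 rises to a double bond, and C7-C9 drops to a single bond. The product `COC[C@]1(C(=O)OC)[CH:4]=[CH:9][CH:7]=[CH:2]C1` is a monocyclic six-membered carbon ring in which C2 and C4 are alkene carbons, each bearing one hydrogen.

Gas phase, electronic energies, barriers from the reactant at its lowest located minimum; the geometries come from B3LYP-D3(BJ)/def2-SVP. Between B3LYP/def2-SVP and B3LYP-D3(BJ)/def2-SVP this step's barrier moves by -1.5 kcal/mol: from 35.8 kcal/mol to 34.3 kcal/mol. For that change the class's median is -0.3 kcal/mol over 244 steps computed alike; eight of ten lie between -0.7 kcal/mol and +0.2 kcal/mol; this step lies under the lower end of that span. The class's median move is small, -0.3 kcal/mol, so it is the allowance that counts; for a next step computed alike expect the barrier at B3LYP-D3(BJ)/def2-SVP within 0.5 kcal/mol of its barrier at B3LYP/def2-SVP plus the class's median: in the class itself that held for eight of ten or more of the steps. Left as it stands, this step's 35.8 kcal/mol at B3LYP/def2-SVP lies 1.5 kcal/mol from its barrier at B3LYP-D3(BJ)/def2-SVP; adding the median gives 35.5 kcal/mol and leaves 1.2 kcal/mol: outside the allowance. This step belongs to the 244 steps counted. B3LYP-D3(BJ)/def2-SVP puts this step's barrier too low: on the same geometries ωB97M-V/def2-TZVP gives 42.6 kcal/mol.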